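`COC(=O)C1(C)CC[C:1](=[O+:5][O-:3])[CH2:6]C1`

Groups at the reacting atoms, as drawn. C1 is a carbon of a six-membered carbocycle, double-bonded to O5, and O5 carries O3 as the end oxygen, with a formal plus charge on O5 and a formal minus charge on O3. Beside C1 sits C6, a ring methylene carrying H6 and a second hydrogen. The ring carbon opposite C1 bears a methyl group and a methyl ester group, and two ring methylene groups separate it from C1 on one side, while C6 and one ring methylene separate it on the other.

The step as drawn: `COC(=O)C1(C)CC[C:1](=[O+:5][O-:3])[CH2:6]C1>>COC(=O)[C@@]1(C)CC[C:1]([O:5][OH:3])=[CH:6]C1`

The step drawn here, read from left to right, is a 1,4-shift of a hydrogen from the syn alkyl group of a carbonyl oxide to its end oxygen.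

H6 passes from C6 to O3: H6-C6 breaks and H6-O3 forms. C6-C1 rises to a double bond, and C1-O5 drops to a single bond. What is new in the product `COC(=O)[C@]1(C)C[CH:6]=[C:1]([O:5][OH:3])CC1` is a hydroperoxy group on C1, with the former H6 on O3, and a ring double bond between C1 and C6, with a single hydrogen on C6 and no formal charges.

The geometries come from B3LYP-D3(BJ)/def2-SVP; the barriers, electronic energies in the gas phase, count from the reactant at its lowest located minimum. 15.1 kcal/mol at B3LYP-D3(BJ)/def2-SVP, 16.9 kcal/mol at B3LYP-D3(BJ)/def2-TZVP: this step's barrier moves by +1.8 kcal/mol between the two. Computed alike, 63 steps of its class show a median move of +1.4 kcal/mol; eight of ten are found in the span from +0.6 kcal/mol to +1.8 kcal/mol: this step lies at the upper edge of that span. On a next step computed alike the B3LYP-D3(BJ)/def2-SVP barrier and the class's median together estimate the barrier that B3LYP-D3(BJ)/def2-TZVP would give, allowance 0.8 kcal/mol: of the steps counted, eight of ten or more bear that out. By themselves this step's two barriers differ by 1.8 kcal/mol; the class's median added gives a sum of 16.5 kcal/mol, 0.4 kcal/mol away: within the allowance. This step is not among the 63 steps counted.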